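Notes to self on the ethyl shift in `C=C(O)[C:5]1([O:8][CH2:4]C)C[NH:1]1`, going to `C=C(O)C(=O)CNCC`.

On seeing the structures, the forecaster thought of an alkyl group handed from oxygen to nitrogen inside a cramped cyclic arrangement. The forecaster pictured C4 sitting between O8 and N1, and it reasoned that C5 would anchor both heteroatoms. The forecaster reasoned that the nitrogen lone pair would have to attack the saturated carbon from the same side as the departing oxygen. It thought the angle at C4 would be nowhere near linear. The forecaster argued that opening the small nitrogen ring would help somewhat, and it thought the enol group on C5 would help the developing carbonyl as well. The forecaster judged that the awkward geometry of the transfer would outweigh this help, so a high barrier was expected. On geometry, the forecaster expected the carbon-oxygen bond at C4 to be stretched beyond a normal single bond, and it expected the new carbon-nitrogen bond to be only partly made and slightly the longer of the two. The forecaster reasoned that breaking and making would be comparable in extent, so it expected a central transition state. The forecaster assumed that the energy release would not force an early structure.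

What I can read off the drawings myself, with labels: `C=C(O)[C:5]1([O:8][CH2:4]C)C[NH:1]1>>C=C(O)[C:5](C[NH:1][CH2:4]C)=[O:8]`. In the reactant, C5 carries the ethoxy oxygen O8 and is part of a three-membered ring with N1. Between reactant and product, C4-O8 breaks, C4-N1 forms and N1-C5 breaks, while C5-O8 rises to a double bond. The reacting atoms N1, C5, O8 and C4 make a ring of four atoms at the saddle point.

Now the geometry there. The calculation gives lengths of 1.48 Å for N1-C5 and 2.26 Å for C4-O8 and 2.27 Å for C4-N1 at the transition state. For everything about bond orders below, charges are IAO charges and bond orders are Wiberg bond orders in the IAO basis, at B3LYP-D3(BJ)/def2-SVP on the data set's geometries. The migrating carbon shows a C4-O8 bond order of 0.35 at the transition state and a C4-N1 bond order of 0.37. The ring bond shows an N1-C5 bond order of 0.86, and next to it stands a C5-O8 bond order of 1.14. On how far each bond has changed: C4-O8 has made 63% of its change in bond order, and C4-N1 has made 36% of its change in bond order. By this measure, breaking at C4 runs ahead of making, where the forecaster had expected the two to be comparable in extent. For the ring bond, N1-C5 has made 13% of its change in bond order. Comparing within the one picture: C4-O8 is further along than C4-N1 at the transition state, and C4-O8 is further along than N1-C5 at the transition state. As an overall figure, on average the three forming and breaking bonds stand at 37% of their change in bond order at the transition state. The charges I want to remember are -0.61 e on O8 and -0.04 e on C4.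

Next the energies, with the convention noted once: energies are given in electronic energy at B3LYP-D3/TZVP in the gas phase, unless something else is named, and a barrier is counted from the reactant as the data set optimised it on its own. The RGD1 data set reports no path followed from this saddle point at a DFT level; it assigned the saddle point to this reaction with a trained classifier; the energies, at B3LYP-D3/TZVP, are the set's own, and the bond orders and charges are ours, at B3LYP-D3(BJ)/def2-SVP on the set's geometries. The data set lists this step in the opposite direction: the side told here as the reactant is the one that it lists as the product, and the barrier told here is counted from the data set's own energies of the saddle point and of that side. The calculation gives a 60.9 kcal/mol barrier in electronic energy at B3LYP-D3/TZVP in the gas phase (above the reactant as the data set optimised it on its own). For the two sides it gives a reaction energy of -25.6 kcal/mol in electronic energy at B3LYP-D3/TZVP in the gas phase (between the molecules of the two sides, each as the data set optimised it on its own). The way back has a reverse barrier in electronic energy at B3LYP-D3/TZVP in the gas phase (above the product as the data set optimised it on its own) that comes to 86.5 kcal/mol.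

Item by item, then. On the barrier: the blind forecast of 47.0 kcal/mol for the barrier in electronic energy at B3LYP-D3/TZVP in the gas phase (above the reactant as the data set optimised it on its own) came out 13.9 kcal/mol too low. On the breaking bond at C4: the blind forecast of 1.95 Å for C4-O8 at the transition state came out 0.31 Å too short. On the forming bond at C4: the forecast of 2.05 Å for C4-N1 came out 0.22 Å too short. On the position of the saddle point: the blind forecast that the transition state would be central does not hold: the transition state is early.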